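Question: in the step `[H]/N=C/[C:4](N)([CH:6]=[C:7]=C)[CH3:5]>>[H]/N=C/[C:4](N)=[CH:6]\[C:7](=C)[CH3:5]`, which bonds are made and broken, and what do two kinds of calculation give for its barrier, set beside the other steps of its class?

The bond to be made is C5-C7 and the bond to be broken is C5-C4, and two further bonds, C4-C6 and C7-C6, change their order. A class means here the same pattern of bonds that form, break or change their order, between the same elements; its members are steps of two public data sets, computed anew.

The reactant is an open chain with no ring in it. C4 is a quaternary carbon with four different substituents: the methyl carbon C5, an amino group, the carbon of an imine whose nitrogen bears one hydrogen, and C6. C6 bears one hydrogen and is double-bonded to C7. C7 is the central carbon of an allene unit: it bears no hydrogen and has two double bonds, one to C6 and one to an unlabelled terminal methylene carbon. C5 carries three hydrogens and has C4 as its one carbon neighbour.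

The reacting atoms are these four: C4, C5, C6 and C7. At the saddle point they form a ring of four atoms. C4 and C7 are the two ends of the chain C4, C6, C7, and C5 is bonded to one end in the reactant and to the other in the product. C6 gains no new neighbour. The imine, the amino group and the terminal methylene carbon hold none of the bonds that change.

In the product, C4-C6 rises to a double bond and C7-C6 drops to a single bond, and the allene unit is gone. C4 now bears the amino group, the imine carbon and C6, while C7 bears the methyl group of C5. The chain now has three double bonds in alternation with single bonds, running from the imine nitrogen to the terminal methylene carbon.

Geometries from B3LYP-D3(BJ)/def2-SVP; on them electronic energies in the gas phase, barriers from the minimum at the reactant end of the path. At B3LYP/def2-SVP this step's barrier is 74.1 kcal/mol, at B3LYP-D3(BJ)/def2-SVP 73.0 kcal/mol: a move by -1.1 kcal/mol. Eight of ten of the 808 steps of its class computed alike show a move between -1.4 kcal/mol and +0.4 kcal/mol, with a median of -0.4 kcal/mol: this step lies inside that span. Between B3LYP/def2-SVP and B3LYP-D3(BJ)/def2-SVP the class's median move is small, -0.4 kcal/mol: on a next step of this class computed alike it is the allowance that counts: 1.0 kcal/mol around the barrier at B3LYP/def2-SVP with the median added, as in eight of ten or more of these steps. For this step the sum is 73.7 kcal/mol and the barrier at B3LYP-D3(BJ)/def2-SVP 73.0 kcal/mol: 0.7 kcal/mol apart, within the allowance; taken as it is, the barrier at B3LYP/def2-SVP misses that at B3LYP-D3(BJ)/def2-SVP by 1.1 kcal/mol; this step is itself among the 808 steps counted. This step's barrier is better taken from ωB97M-V/def2-TZVP, which on the same geometries gives 81.9 kcal/mol.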